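We begin with what the forecaster could see: the structures, the bonds that change, the level, the medium and what was asked. It could see no number of the calculation. On the board we draw the step: `COc1ccc(N2[CH2:1][CH:3]=[CH:6][CH2:4]2)cc1>>COc1ccc(-n2[cH:1][cH:3][cH:6][cH:4]2)cc1.[H][H]`

The step drawn here, read from left to right, is a loss of dihydrogen from a five-membered ring (a 1,4-elimination across the ring).

The ring has five atoms: the nitrogen, C1, C3, C6 and C4. C1 and C4 flank the nitrogen, with H1 on C1 and H4 on C4. C3 and C6 share the double bond, and a para-methoxyphenyl group sits on the nitrogen. H1-C1 and C4-H4 break, and H1-H4 forms. The product ring, as drawn, has C1-C3 and C6-C4 double and C3-C6 single.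

The forecaster reasoned that the two breaking bonds were equivalent by the local symmetry of the ring. It expected them to stretch to the same extent. The forecaster judged that the barrier would be mostly the cost of loosening two strong carbon-hydrogen bonds at once. The forecaster thought that forming the pyrrole ring would ease this cost only in part. It guessed a figure for the barrier from that balance. The forecaster assumed that bonds would break and form to a comparable extent, and it concluded that the transition state would be central.

Now we turn to the calculation. We fix the convention for energies here: energies are given in free energy (harmonic, 1 atm) at B3LYP-D3(BJ)/def2-TZVP//B3LYP-D3(BJ)/def2-SVP in the gas phase, unless something else is named, and a barrier is counted from the reactant at its lowest located minimum.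

The calculation locates a saddle point with a single imaginary frequency of 1674i cm-1. The path runs in one stage. The height of that climb comes out as a 48.0 kcal/mol barrier in free energy (harmonic, 1 atm) above the reactant at its lowest located minimum at B3LYP-D3(BJ)/def2-TZVP//B3LYP-D3(BJ)/def2-SVP in the gas phase. The blind forecast of 42.0 kcal/mol for the barrier in free energy (harmonic, 1 atm) above the reactant at its lowest located minimum at B3LYP-D3(BJ)/def2-TZVP//B3LYP-D3(BJ)/def2-SVP in the gas phase lies 6.0 kcal/mol under the calculated value. Across the whole step we have a reaction energy of -7.9 kcal/mol in free energy (harmonic, 1 atm) between the separate, relaxed molecules of the two sides at B3LYP-D3(BJ)/def2-TZVP//B3LYP-D3(BJ)/def2-SVP in the gas phase.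

Next we look at the two bonds that break. The optimised structures give H1-C1 at 1.11 Å at the reactant end of the path and H1-C1 at 1.49 Å at the transition state. The forecast of 1.42 Å for H1-C1 is 0.07 Å shorter than the calculated value and counts as a hit. On the other side of the ring we have C4-H4 at 1.11 Å at the reactant end of the path and C4-H4 at 1.50 Å at the transition state. The forecast of 1.42 Å for C4-H4 is 0.08 Å shorter than the calculated value and counts as a hit. The new bond shows H1-H4 at 1.12 Å and H1-H4 at 0.76 Å at the product end of the path.

Let us agree on our terms for the electrons: charges are IAO charges and bond orders are Wiberg bond orders in the IAO basis, at B3LYP-D3(BJ)/def2-SVP. On one departing hydrogen we find 0.12 e on H1 at the reactant end of the path and -0.01 e on H1 at the transition state. Its partner carries 0.12 e on H4 at the reactant end of the path and -0.02 e on H4 at the transition state.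

At the saddle point we read H1-C1 with a bond order of 0.49, C4-H4 with a bond order of 0.48 and H1-H4 with a bond order of 0.39. Inside the ring we read C1-C3 with a bond order of 1.21, C6-C4 with a bond order of 1.21 and C3-C6 with a bond order of 1.67. H1-H4 makes up 58% of the stretching of the three forming and breaking bonds in the imaginary mode. Along the path C4-H4 and H1-C1 change together. At the transition state, C4-H4 and H1-C1 are about equally far along. On average the three forming and breaking bonds stand at 45% of their change in bond order at the transition state, and the calculation assigns the structure a synchronicity of 0.94 at the transition state. The blind forecast that the transition state would be central holds: the saddle point is central.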